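The forecaster thought of charge at once on seeing the structures. You can look at them too: `[N:1]1(CCN(CC1)c1cc(nc(n1)N)C(C)(C)C)CCN(C)C.C=C[CH2:4][Br:8]>>c1(cc(C(C)(C)C)nc(N)n1)N1CC[N+:1]([CH2:4]C=C)(CCN(C)C)CC1.[Br-:8]`. The step is a substitution of halide by a tertiary amine.

What was the worry? The forecaster reasoned that a neutral amine attacking a neutral halide would have to separate charge. It thought that only the growing attraction between the two ions could ease that separation, which would make the transition state fairly high and late.

What should help? The forecaster argued that a primary carbon with a vinyl neighbour should react readily and that bromide should leave well. The forecaster judged N1 to be more nucleophilic than the other ring nitrogen. It assumed that the large substrate would also help to hold the developing charges.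

And what should hurt? The forecaster thought that a fully substituted N1 would pay some price in approaching C4. The forecaster concluded that a positive barrier would remain. For the geometry it pictured a late, charge-separated transition state with the carbon-bromine bond stretched. The forecaster expected N1-C4 to be longer there than its final length.

Now open the calculation. Behind the coordinates and energies stands the neural network potential OrbMol v2. One convention comes before any energy: the measure is gas-phase electronic energy, from the separated molecules, save where noted.

What is the barrier, then? The calculation arrives at a 19.5 kcal/mol barrier. The blind forecast of 11.0 kcal/mol for the barrier proved 8.5 kcal/mol too low. The path was followed from a single starting conformer.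

What does the saddle point look like? Its geometry has N1-C4-Br8 at 163° in the transition structure. GFN2-xTB gave both the charges and the Wiberg bond orders. The two changing bonds there show a bond order of 0.36 for N1-C4 at the transition state and a bond order of 0.43 for C4-Br8.

What about C4-Br8, the bond that breaks? You can set C4-Br8 at 1.96 Å at the reactant end of the path beside a C4-Br8 separation of 2.57 Å at the saddle. The forecast of 2.52 Å for C4-Br8 was 0.05 Å too short.

And N1-C4, the bond that forms? Here you have N1-C4 measuring 1.52 Å in the path's last minimum beside N1-C4 measuring 1.98 Å at the saddle point. The forecast of 2.10 Å for N1-C4 lay 0.12 Å too long. The potential was fitted to ωB97M-V/def2-TZVPD.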